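A methyl group and a pyridine ring sit on the two alkene carbons in this reaction: `[CH2:8]=[S+:2][O-:9].C/[CH:1]=[CH:5]\c1ccncc1>>C[C@H:1]1[CH2:8][S:2][O:9][C@H:5]1c1ccncc1`. The step drawn here, read from left to right, is a 1,3-dipolar cycloaddition of a sulfine (a thiocarbonyl oxide) to an alkene. The sulfine is a chain of three heavy atoms: the methylene carbon C8, the central sulfur S2 and the terminal oxygen O9, with the formal positive charge on S2 and the formal negative charge on O9. C8 bears two hydrogens. The alkene is drawn cis: C1 bears the methyl group and one hydrogen, and C5 bears one hydrogen and the pyridine ring, attached through the ring carbon opposite the nitrogen. Two bonds form: C8-C1 joins the methylene end of the sulfine to the methyl-bearing carbon, and O9-C5 joins its oxygen end to the pyridine-bearing carbon. C8-S2 drops to a single bond, and C1-C5 drops to a single bond. The product carries no formal charges, and its five-membered ring runs through C1, C8, S2, O9 and C5. C1 and C5 are stereocentres in the product as drawn. At the saddle point the reacting atoms form a ring of five atoms, endo with respect to the methyl group. Each barrier stands above the separated molecules; barriers are told in electronic energy, at B3LYP-D3(BJ)/def2-SVP; a solvent model enters by single points alone, on the geometries optimised in the gas phase. From the gas phase to a conductor-like polarizable continuum model of toluene this step's barrier goes from 8.4 kcal/mol to 8.7 kcal/mol; the shift with the change of medium is +0.3 kcal/mol. Across the 492 steps counted in this class, a median shift of +1.3 kcal/mol is found, and a span of +0.7 kcal/mol to +1.9 kcal/mol for eight of ten; this step belongs to those counted and lies below that span. When a further step of the class is taken up, its barrier in the gas phase plus 1.3 kcal/mol stands for the one in the conductor-like model of toluene, in most cases within 0.6 kcal/mol (so far does the span reach from its median); that margin is on the change of medium alone. For the step at hand, 8.4 kcal/mol plus 1.3 kcal/mol gives 9.7 kcal/mol, and the calculation in the conductor-like model of toluene has 8.7 kcal/mol, so that 1.0 kcal/mol lies between the two, outside the margin; had nothing been added, only 0.3 kcal/mol would lie between the two: this step is served better without the rule.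

How often such an estimate holds was counted on some computed cases of the class; for further cases it may hold less often.

Oxidised sulfur needs a larger basis than def2-SVP. B3LYP-D3(BJ)/def2-SVP puts this step's gas-phase barrier too low: on the same geometries ωB97M-V/def2-TZVP gives 20.1 kcal/mol.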